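`O=c1o[cH:4][cH:7][cH:9][c:5]1C(F)(F)F.CS[C:1]#[CH:8]>>CS[C:1]1=[CH:8][C@H:4]2OC(=O)[C@:5]1(C(F)(F)F)[CH:9]=[CH:7]2`

`O=c1o[cH:4][cH:7][cH:9][c:5]1Cl.CS[C:1]#[CH:8]>>CS[C:1]1=[CH:8][C@@H:4]2OC(=O)[C@@:5]1(Cl)[CH:9]=[CH:7]2`

One class holds both reactions shown: taken from left to right as drawn, either one is a Diels-Alder reaction of a 2-pyrone with an alkyne.

The single change between the two structures is the group on C5: a trifluoromethyl group in the trifluoromethyl member, a chlorine atom in the chloro member. On the left-hand side of each reaction stand two molecules. One is a pyrone, a six-membered ring of one oxygen and five carbons, with a carbonyl carbon beside the ring oxygen. Its remaining ring atoms run from the oxygen through C4, C7 and C9 to C5, which closes the ring at the carbonyl carbon. The other molecule is the terminal alkyne of both members: C1 carries a methylsulfanyl group and C8 carries a hydrogen. On the right-hand side of each reaction stands one bridged bicyclic molecule. Its bridgeheads are C4 and C5, joined by three bridges: the ring oxygen with the carbonyl carbon, C7 with C9, and C8 with C1. Two bonds are new on the right-hand side, C5-C1 and C4-C8, and no bonded pair of atoms on the left-hand side is separated on the right. C5-C9 and C7-C4 drop to a single bond, C9-C7 rises to a double bond, and the triple bond C1-C8 drops to a double bond. The changed group sits directly on C5, an atom whose bonds change. On the left-hand side its ring neighbours are C9 and the carbonyl carbon; on the right-hand side C1 is bonded to C5 as well.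

Both reaction energies are defined alike: the difference between the separate, relaxed molecules of the two sides, with the left-hand side subtracted; which member has the lower, that is the more negative, reaction energy is said only for differences above 1.0 kcal/mol; the reaction energies compared are electronic ones, from the single level B3LYP-D3(BJ)/def2-SVP; the same structures, those optimised in the gas phase, are used in both media.

In the gas phase the reaction energy of the trifluoromethyl member is -36.0 kcal/mol and that of the chloro member -36.2 kcal/mol; the two differ by 0.2 kcal/mol: too close to call.

The trifluoromethyl member has a reaction energy of -33.1 kcal/mol in a conductor-like polarizable continuum model of acetonitrile, the chloro member one of -34.2 kcal/mol; the difference comes to 1.1 kcal/mol, and the lower value belongs to the chloro member.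

Run the chloro member's reaction forwards and the trifluoromethyl member's backwards, on paper: the energy of that exchange is the chloro member's reaction energy less the trifluoromethyl member's.

Putting the conductor-like model of acetonitrile in place of the gas phase shifts the trifluoromethyl member's reaction energy by +2.9 kcal/mol and the chloro member's by +2.0 kcal/mol; the difference between the two changes by 0.9 kcal/mol, from -0.2 kcal/mol to -1.1 kcal/mol.

In this class, where 533 pairs of 315 reactions are counted, a pair's difference changes by a median of 0.5 kcal/mol, against 2.0 kcal/mol for a reaction energy alone, both as sizes; in eight pairs out of ten the change is 0.9 kcal/mol or less; a lower member is named in the gas phase in 414 pairs; in the conductor-like model of acetonitrile that member stays lower in 383, gives way in none, and the call is too close in 31; this pair is one of the pairs counted for the class.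

Given a further pair from this class, take the difference in the conductor-like model of acetonitrile to be its value in the gas phase: within 0.9 kcal/mol of that value eight times out of ten; in 383 of the 414 ranked pairs the lower member stays the same; for a single reaction energy the median shift is 2.0 kcal/mol: at least twice a difference's 0.5 kcal/mol; what is measured is the change of medium, not the error of the continuum model.

Carried over unchanged, this pair's difference would be off by 0.9 kcal/mol, within the 0.9 kcal/mol allowed; the call is too close in the gas phase; in the conductor-like model of acetonitrile the lower reaction energy belongs to the chloro member.

How often such an estimate holds was counted on some computed cases of the class; for further cases it may hold less often.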